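The reactant, `CCC(=O)c1ccccc1-[n:8]1[n:3][n:5][c:1](C)[n:9]1`, holds a five-membered ring of four nitrogens and one carbon. One ring nitrogen, N8, carries a benzene ring, and C1 carries a methyl group. The benzene ring bears a propanoyl ketone on the carbon next to the one bound to N8. The reaction as drawn is `CCC(=O)c1ccccc1-[n:8]1[n:3][n:5][c:1](C)[n:9]1>>CCC(=O)c1ccccc1[N-:8][N+:9]#[C:1]C.[N:3]#[N:5]`. The two bonds C1-N5 and N8-N3 break. N3 and N5 leave as dinitrogen, while N8, N9 and C1 stay behind as a chain on the benzene ring, with a negative charge on N8 and a positive one on N9. The step drawn here, read from left to right, is a loss of dinitrogen from a 2-substituted tetrazole to a nitrile imine.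

What should this step cost? The forecaster reasoned that the aryl group on N8 would matter most and that the ketone would draw charge away from that nitrogen. The forecaster judged that none of these substituent effects would be large. The forecaster reasoned that the main cost would lie in dismantling the ring and turning two sigma bonds into pi bonds. The forecaster expected dinitrogen to repay much of that cost only late in the process. The forecaster argued that the fragmentation should stay uphill, because the ring and the two sigma bonds should be worth more than dinitrogen and the dipole.

How high is the saddle point? The level is ωB97M-V/def2-TZVP//B3LYP-D3(BJ)/def2-SVP in the gas phase, the energies are given in electronic energy and a barrier is counted from the reactant at its lowest located minimum, unless something else is named. The calculation gives a 47.1 kcal/mol barrier at ωB97M-V/def2-TZVP//B3LYP-D3(BJ)/def2-SVP in the gas phase, in electronic energy, above the reactant at its lowest located minimum. The blind forecast of 41.0 kcal/mol for the barrier in electronic energy above the reactant at its lowest located minimum at ωB97M-V/def2-TZVP//B3LYP-D3(BJ)/def2-SVP in the gas phase lies 6.1 kcal/mol under the calculated value.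

Does the count depend on its starting point? The path of this step has a minimum at its reactant end, and that minimum is a second place to count from. Counted from it, the same saddle point shows a 45.4 kcal/mol barrier at ωB97M-V/def2-TZVP//B3LYP-D3(BJ)/def2-SVP in the gas phase, in electronic energy, above the minimum at the reactant end of the path.

What do other levels make of the same structures? The barrier in electronic energy above the reactant at its lowest located minimum in the gas phase, always with the saddle point and the minima on both sides as optimised at B3LYP-D3(BJ)/def2-SVP, comes to 39.0 kcal/mol at B3LYP-D3(BJ)/def2-SVP, 45.0 kcal/mol at M06-2X/6-311+G(d,p), 50.3 kcal/mol at ωB97X-D/def2-SVP, 47.2 kcal/mol at ωB97X-D/def2-TZVP and 47.1 kcal/mol at ωB97M-V/def2-TZVP. Each shift below is taken against the level of the geometries. From B3LYP-D3(BJ)/def2-SVP to M06-2X/6-311+G(d,p)//B3LYP-D3(BJ)/def2-SVP the barrier, counted from the reactant at its lowest located minimum, rises by 6.0 kcal/mol; both barriers are in electronic energy in the gas phase. Then, from B3LYP-D3(BJ)/def2-SVP to ωB97X-D/def2-SVP//B3LYP-D3(BJ)/def2-SVP the barrier, counted from the reactant at its lowest located minimum, rises by 11.3 kcal/mol; both barriers are in electronic energy in the gas phase. Finally, from B3LYP-D3(BJ)/def2-SVP to ωB97X-D/def2-TZVP//B3LYP-D3(BJ)/def2-SVP the barrier, counted from the reactant at its lowest located minimum, rises by 8.2 kcal/mol; both barriers are in electronic energy in the gas phase.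

Where does the step lead? The path ends with a reaction energy of 17.4 kcal/mol at ωB97M-V/def2-TZVP//B3LYP-D3(BJ)/def2-SVP in the gas phase, in electronic energy, between the minima at the two ends of the path. The geometry's own level yields a reaction energy of 14.0 kcal/mol at B3LYP-D3(BJ)/def2-SVP in the gas phase, in electronic energy, between the minima at the two ends of the path. The separate molecules show a reaction energy of 20.1 kcal/mol at ωB97M-V/def2-TZVP//B3LYP-D3(BJ)/def2-SVP in the gas phase, in electronic energy, between the separate, relaxed molecules of the two sides. The blind forecast of 21.0 kcal/mol for the reaction energy in electronic energy between the separate, relaxed molecules of the two sides at ωB97M-V/def2-TZVP//B3LYP-D3(BJ)/def2-SVP in the gas phase lies 0.9 kcal/mol over the calculated value and counts as a hit.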